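I start with the groups on the reacting atoms. In `C[N+:3](=[CH2:9])[N-:1]C(=O)C(F)(F)F`, N1 carries a trifluoroacetyl group and a formal negative charge. Its neighbour N3 carries a methyl group and a formal positive charge, and it is double bonded to the methylene carbon C9. In `COCC[C:2]#[CH:5]`, C2 carries a methoxyethyl chain and C5 carries a hydrogen. C2 and C5 are the two alkyne carbons.

Now I write the whole step down: `C[N+:3](=[CH2:9])[N-:1]C(=O)C(F)(F)F.COCC[C:2]#[CH:5]>>COCC[C:2]1=[CH:5][N:1](C(=O)C(F)(F)F)[N:3](C)[CH2:9]1`. I read it atom by atom. C9-C2 forms. N1-C5 forms. C9-N3 drops to a single bond. C2-C5 is drawn triple on the left and double on the right. The product has a ring of five members, with the trifluoroacetyl group still on N1 and the methyl group still on N3.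

As drawn, from left to right, this step is a 1,3-dipolar cycloaddition of an azomethine imine to an alkyne.

I settle the geometry next. The saddle point and the minima on both sides were optimised at B3LYP-D3(BJ)/def2-SVP, and every other level here is a single point on those geometries. That leaves three open questions. What does going to each other level do to the barrier? How high is the barrier at each level? What reaction energy does each level give? Unless something else is named, an energy here is an electronic energy at B3LYP-D3(BJ)/def2-SVP in the gas phase and a barrier is counted from the separated molecules.

I take the shifts now. Three of the other levels share a functional and differ in basis set, so I go through those basis by basis. In electronic energy in the gas phase, the change from B3LYP-D3(BJ)/def2-SVP to M06-2X/6-31G(d)//B3LYP-D3(BJ)/def2-SVP raises the barrier, counted from the separated molecules, by 3.1 kcal/mol. What does the next basis set do? In electronic energy in the gas phase, the change from B3LYP-D3(BJ)/def2-SVP to M06-2X/6-311+G(d,p)//B3LYP-D3(BJ)/def2-SVP raises the barrier, counted from the separated molecules, by 5.3 kcal/mol. And the third? In electronic energy in the gas phase, the change from B3LYP-D3(BJ)/def2-SVP to M06-2X/def2-TZVP//B3LYP-D3(BJ)/def2-SVP raises the barrier, counted from the separated molecules, by 7.3 kcal/mol. Two levels remain, each with a functional of its own. In electronic energy in the gas phase, the change from B3LYP-D3(BJ)/def2-SVP to ωB97X-D/6-311+G(d,p)//B3LYP-D3(BJ)/def2-SVP raises the barrier, counted from the separated molecules, by 5.5 kcal/mol. I finish the shifts with the other one. In electronic energy in the gas phase, the change from B3LYP-D3(BJ)/def2-SVP to ωB97M-V/def2-TZVP//B3LYP-D3(BJ)/def2-SVP raises the barrier, counted from the separated molecules, by 6.4 kcal/mol.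

Now I want the barriers themselves, in the same order. My starting point is a 9.2 kcal/mol barrier above the separated molecules, in electronic energy at B3LYP-D3(BJ)/def2-SVP in the gas phase. Next I note a 12.3 kcal/mol barrier above the separated molecules, in electronic energy at M06-2X/6-31G(d)//B3LYP-D3(BJ)/def2-SVP in the gas phase. Then comes a 14.5 kcal/mol barrier above the separated molecules, in electronic energy at M06-2X/6-311+G(d,p)//B3LYP-D3(BJ)/def2-SVP in the gas phase. The third of that set gives a 16.5 kcal/mol barrier above the separated molecules, in electronic energy at M06-2X/def2-TZVP//B3LYP-D3(BJ)/def2-SVP in the gas phase. I move on to a 14.7 kcal/mol barrier above the separated molecules, in electronic energy at ωB97X-D/6-311+G(d,p)//B3LYP-D3(BJ)/def2-SVP in the gas phase. The list closes with a 15.6 kcal/mol barrier above the separated molecules, in electronic energy at ωB97M-V/def2-TZVP//B3LYP-D3(BJ)/def2-SVP in the gas phase.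

One question is left: how much energy separates the two sides of the step? I begin again at the geometry's own level, with a reaction energy of -62.9 kcal/mol between the separate, relaxed molecules of the two sides, in electronic energy at B3LYP-D3(BJ)/def2-SVP in the gas phase. Next I note a reaction energy of -64.9 kcal/mol between the separate, relaxed molecules of the two sides, in electronic energy at M06-2X/6-31G(d)//B3LYP-D3(BJ)/def2-SVP in the gas phase. Then comes a reaction energy of -58.2 kcal/mol between the separate, relaxed molecules of the two sides, in electronic energy at M06-2X/6-311+G(d,p)//B3LYP-D3(BJ)/def2-SVP in the gas phase. The third of that set gives a reaction energy of -56.3 kcal/mol between the separate, relaxed molecules of the two sides, in electronic energy at M06-2X/def2-TZVP//B3LYP-D3(BJ)/def2-SVP in the gas phase. I move on to a reaction energy of -60.8 kcal/mol between the separate, relaxed molecules of the two sides, in electronic energy at ωB97X-D/6-311+G(d,p)//B3LYP-D3(BJ)/def2-SVP in the gas phase. The list closes with a reaction energy of -59.8 kcal/mol between the separate, relaxed molecules of the two sides, in electronic energy at ωB97M-V/def2-TZVP//B3LYP-D3(BJ)/def2-SVP in the gas phase.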